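`C[C:9]1=[CH:5]C[CH:4]=[CH:2]1.C[CH:3]=[O:7]`

How far, and which way, is the reaction energy of this step corrected?

Start with the ring of six atoms in which the bonds change, C5, C9, C2, C4, O7 and C3, and read their labels off the step as drawn: `C[C:9]1=[CH:5]C[CH:4]=[CH:2]1.C[CH:3]=[O:7]>>C[C:9]1=[CH:2][C@H:4]2C[C@@H:5]1[C@H:3](C)[O:7]2`. The step drawn here, read from left to right, is a hetero-Diels-Alder reaction of a diene with a heterodienophile.

The left side holds two molecules. The diene `C[C:9]1=[CH:5]C[CH:4]=[CH:2]1` is a five-membered carbon ring with the double bonds C5-C9 and C2-C4, and C9 carries a methyl group. The heterodienophile `C[CH:3]=[O:7]` has the double bond C3-O7, and C3 also carries a methyl group. The right side holds one molecule, `C[C:9]1=[CH:2][C@H:4]2C[C@@H:5]1[C@H:3](C)[O:7]2`, a bridged bicycle. Two bonds form: C5-C3 joins a ring carbon of the diene to the carbonyl carbon, and C4-O7 joins the other end of the diene to the oxygen. Each of C5-C9, C2-C4 and C3-O7 drops to a single bond, and C9-C2 rises to a double bond. C3, C4 and C5 are stereocentres in the product as drawn, each with one hydrogen.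

In this class two molecules become one; a single level serves throughout, B3LYP-D3(BJ)/def2-SVP in the gas phase, for geometries and harmonic frequencies too; each reaction energy is the difference between the separate, relaxed molecules of the two sides: what the product side has, less what the reactant side has. A correction of +5.6 kcal/mol leads from this step's reaction energy of -9.6 kcal/mol in electronic energy to -4.0 kcal/mol with zero-point energy. The correction is a change in zero-point energy, the energy that every vibration keeps even at absolute zero: one molecule made from two has more vibrations than the two had together. For the 22,029 computed steps of whatever class in which two molecules become one, the largest with 28 non-hydrogen atoms, the median correction is +4.5 kcal/mol, four in five from +3.4 kcal/mol to +5.6 kcal/mol; for a step whose class is not counted, that gives: electronic reaction energy plus 4.5 kcal/mol, margin 1.1 kcal/mol. That count is mostly of cycloadditions, though, and a whole class of any kind can lie outside its margin. Counting this class alone, 648 steps give a median correction of +5.0 kcal/mol, four in five between +3.4 kcal/mol and +5.7 kcal/mol; this step's own correction lies inside that range. On a further step of the class the estimate of the reaction energy with zero-point energy is its electronic reaction energy plus 5.0 kcal/mol, give or take 1.6 kcal/mol (how far that range reaches from its median); what the margin covers is the correction's spread, not the error of a reaction energy. For this step the count of molecules alone leads to -5.1 kcal/mol, the calculation to -4.0 kcal/mol: a gap of 1.1 kcal/mol, inside the count's margin of 1.1 kcal/mol. The class's rule on this step: -9.6 kcal/mol plus 5.0 kcal/mol gives -4.6 kcal/mol, 0.6 kcal/mol from the computed -4.0 kcal/mol, inside the class's margin of 1.6 kcal/mol; of the two the class's rule lands nearer.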